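You begin with the ring of atoms in which the bonds change, and you read it off the reaction as drawn: `[H]/[N:4]=[CH:7]/C=C.C[CH2:3][CH2:1][OH:8]>>[O:8]=[CH2:1].C=C[CH:7]([NH2:4])[CH2:3]C`. In this step, as in every member of its class, a carbon-carbon bond forms, a hydrogen-nitrogen bond forms, a carbon-carbon bond breaks, a hydrogen-oxygen bond breaks, a carbon-oxygen single bond becomes a double bond and a carbon-nitrogen double bond becomes a single bond; the members are steps that start from two molecules, all from a public data set and recomputed here. The sorting looks at the changing bonds and at which of them share an atom, at nothing beyond in the molecules; the members hold up to 10 non-hydrogen atoms. What are the two molecules? The one on the left is an imine: C7 is double-bonded to N4, C7 carries a vinyl group and a hydrogen, and N4 carries a hydrogen of its own. The other is an alcohol. Its O8 bears H8, its C1 is the methylene carbon on that oxygen, and C3, the next methylene along the chain, carries the terminal methyl group. Those six named atoms are the reacting atoms, and at the saddle point they form a ring of six atoms. Which bonds change between them? C1-C3 breaks and O8-H8 breaks. C3-C7 forms, and H8-N4 forms. C1-O8 rises to a double bond, and C7-N4 drops to a single bond. And what comes out? From C1 and O8 you get formaldehyde, with C1 holding its two hydrogens. What is new in the other product, an amine, is the C3-C7 bond and the H8-N4 bond: C7 now bears the vinyl group, a hydrogen, the amino nitrogen and an ethyl group whose methylene is C3, and N4 bears two hydrogens, one of them the former H8. In this class two molecules meet at the saddle point; level, geometries and harmonic frequencies: B3LYP-D3(BJ)/def2-SVP; ideal gases, 298.15 K, 1 atm each; barriers count from the separated molecules. A Gibbs free energy of activation adds to the electronic barrier the changes in zero-point energy, thermal enthalpy and, times minus the temperature, entropy. This step's barrier is 55.7 kcal/mol in electronic energy and 66.1 kcal/mol in free energy: a correction of +10.4 kcal/mol. The entropy term alone comes to +12.1 kcal/mol: at the saddle point two molecules move as one unit, and free motion has turned into vibration. The class is counted over 129 steps: their median correction is +11.1 kcal/mol, and four in five of them fall between +9.9 kcal/mol and +12.4 kcal/mol; the step told here lies inside that range. With 11.1 kcal/mol added, the electronic barrier met the barrier in free energy within 1.3 kcal/mol in at least four of five counted steps; the same serves for a further step of the class. Applied here the rule yields 66.8 kcal/mol, the calculation 66.1 kcal/mol; that leaves 0.7 kcal/mol, which is inside the margin.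

How often such an estimate holds was counted on some computed cases of the class; for further cases it may hold less often.

With the geometries unchanged, a better level, ωB97M-V/def2-TZVP, gives this step an electronic barrier of 68.3 kcal/mol.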